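`C[O:4][c:2]1ccc[c:7]([O:11]C)[c:3]1-[c:10]1[cH:6]c(C(=O)N[C@H](C(N)=O)C2CCCCC2)n[n:8]1-[c:1]1ccc(F)c[cH:9]1`

We start at the bond C3-C10, the single bond that ties a benzene ring to a pyrazole ring, and we put the whole molecule on the board.

`C[O:4][c:2]1ccc[c:7]([O:11]C)[c:3]1-[c:10]1[cH:6]c(C(=O)N[C@H](C(N)=O)C2CCCCC2)n[n:8]1-[c:1]1ccc(F)c[cH:9]1`

The motion is a biaryl-type turn through the plane. We read the rest of the drawing outward from that bond. Each ring meets the axis through one atom, C3 on the benzene side and C10 on the pyrazole side. The amide arm with its cyclohexyl group hangs from the pyrazole carbon one step past C6, well away from the axis. The source of geometries and energies is OrbMol v2 (a neural network potential). We now mark on the board what guards the axis. Of the four atoms beside the axis, N8 bears an aryl ring, C6 bears a hydrogen, C2 bears a methoxy group and C7 bears a methoxy group.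

Several things stay open in this sketch. Which edge of one ring goes past which edge of the other? How far do the ring planes swing? Where does the tightest contact fall, and does the aryl ring on N8 hold still? Does the bond angle at C3 give way? And how much energy does the whole turn cost?

We take the shape first. The angle between the two ring planes goes from about 60° in the first minimum to 1° at the transition state and to about 60° in the second minimum. At the transition state C2 faces C6 and C7 faces N8. At the transition state the torsion C2-C3-C10-N8 comes to -179°. Let us follow the ring edges one at a time, starting from the side with the hydrogen. At the transition state, where C2 meets C6, O4···H6 is down to 2.02 Å. Then we cross to the other edge, where the fluorophenyl ring waits. Where C7 passes N8, the nearest approach is O11···C1 at 2.50 Å. We check the geometry at the axis carbon on that side. The angle C7-C3-C10 is 120° in the first minimum, 124° at the saddle point and 120° in the second minimum. Another joint in the drawing deserves a glance. N8-C1 turns as well on the way. The potential approximates ωB97M-V/def2-TZVPD. We turn now to the energy profile along this path. Barriers count from the starting minimum, as gas-phase electronic energy. The turn begins with a climb of 15.6 kcal/mol to the saddle point. The barrier rests on one initial conformer. The end lies at 0.5 kcal/mol against the start, which counts as level. Only this passage was computed, not the one that brings C2 past N8.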